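`C[C:7](C)=[N+:9]=[N-:8].C[C:6]#[C:2]c1cccnc1`

Five atoms make up the ring in which the bonds change: C7, N9, N8, C6 and C2. The reaction as drawn is `C[C:7](C)=[N+:9]=[N-:8].C[C:6]#[C:2]c1cccnc1>>C[C:7]1(C)[N:9]=[N:8][C:6](C)=[C:2]1c1cccnc1`. The step drawn here, read from left to right, is a 1,3-dipolar cycloaddition of a diazo compound to an alkyne. Partner A is `C[C:7](C)=[N+:9]=[N-:8]`, which bears C7, N8 and N9, and partner B is `C[C:6]#[C:2]c1cccnc1`, which bears C2 and C6.

Start with what the drawing can tell. C7 carries two methyl groups and is doubly bonded to N9, which bears the formal positive charge, while N8 at the end of the chain bears the formal negative charge. In partner B, C2-C6 is a triple bond, with a methyl group on C6 and the pyridine ring on C2. Two bonds form, C7-C2 and N8-C6. C7-N9 drops to a single bond and C2-C6 drops to a double bond, while N9-N8 is drawn double on both sides. The methyl groups stay on C7 and C6, and the pyridine ring stays on C2.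

A drawing carries no clock, and that has to be settled next. Is there an intermediate between the two ends? Does C7-C2 form while N8-C6 waits, or the other way round? The path has a single stage, and along the path C7-C2 and N8-C6 change together.

How long are the new bonds at the saddle point? The structure there has C7-C2 at 2.35 Å and N8-C6 at 2.21 Å at the transition state. For scale, the product has C7-C2 measuring 1.51 Å at the product end of the path and N8-C6 measuring 1.43 Å.

Lengths alone leave a question open, so a second measure is needed. The charges are IAO charges and the bond orders are of Wiberg's kind, in the IAO basis, at B3LYP-D3(BJ)/def2-SVP. Which new bond has come further? The bond order of C7-C2 at the transition state, 0.25, and that of N8-C6, 0.29, are about the same. N8-C6 and C7-C2 are about equally far along at the transition state, with a synchronicity of 0.98 at the transition state. And where between the two ends does this point lie? The saddle point is early, because the two forming bonds have made 26% of their change in bond order on average at the transition state. Among the bonds already present in the partners stand a bond order of 1.30 for C7-N9, a bond order of 2.43 for C2-C6 and a bond order of 2.25 for N9-N8.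

Which partner gives electrons on the way up? Partner A has given up 0.13 e of charge at the transition state, and partner B has taken up 0.13 e of charge at the transition state.

Only now is the height worth asking about. Energies are given in electronic energy at ωB97M-V/def2-TZVP//B3LYP-D3(BJ)/def2-SVP in the gas phase and a barrier is counted from the complex of the two partners, unless something else is named. The step has a barrier that comes to 18.6 kcal/mol above the complex of the two partners, in electronic energy at ωB97M-V/def2-TZVP//B3LYP-D3(BJ)/def2-SVP in the gas phase. What does it cost to bend each partner into shape, and what comes back from their contact? The 16.3 kcal/mol of electronic energy to distort partner A, the 11.6 kcal/mol of electronic energy to distort partner B and the electronic interaction energy of -18.3 kcal/mol between them add up to the barrier of 9.6 kcal/mol in electronic energy above the separated molecules at B3LYP-D3(BJ)/def2-SVP in the gas phase.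

One thing remains to be known: where does the step end? It ends with a reaction energy that comes to -52.5 kcal/mol between the minima at the two ends of the path, in electronic energy at ωB97M-V/def2-TZVP//B3LYP-D3(BJ)/def2-SVP in the gas phase.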